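`[CuH:1]<-1(<-[P:2](C)(C)C)(<-[CH2:5]=[CH:4]1[C@@H](C1=CC(C(OC)=CC1=O)=O)c1ccccc1)<-[P](C)(C)C`

You ask what this copper complex does next, and the answer starts with the groups beside the metal: H1 sits directly on Cu1, and the alkene C4-C5 is held side-on by it. Here is the step: `[CuH:1]<-1(<-[P:2](C)(C)C)(<-[CH2:5]=[CH:4]1[C@@H](C1=CC(C(OC)=CC1=O)=O)c1ccccc1)<-[P](C)(C)C>>[Cu:1](<-[P](C)(C)C)(<-[P:2](C)(C)C)[C@@H:4]([CH3:5])[C@H](c1ccccc1)C1C(=O)C=C(OC)C(=O)C=1`. The ligands of Cu1 at the start include two trimethylphosphine ligands. Away from the metal, C4 carries a carbon that holds a phenyl ring and a methoxy quinone ring. The step is the shift of a hydride from copper to the end carbon of a bound alkene. Which atoms take part? In the drawing C5-H1 forms while Cu1-H1 and Cu1-C5 break. What about the other end of the alkene? The direction of addition was set by the drawing and not found by the calculation, and the direction with Cu1 on C5 is not told here. Is any other part of the molecule in play? No other reactive group of the molecule was tried. Which spin state do we take? All three points were computed with paired spins, as a singlet. The energies and geometries rest on OrbMol v2, which is a neural network potential; OrbMol v2 was fitted to ωB97M-V/def2-TZVPD; a small network taught at that level on similar steps corrected both geometries and energies. What happens to the shape across the three points? Follow the moving hydrogen first. Cu1-H1 moves from 1.60 Å before the step to 1.61 Å at the transition state. At the transition state C5-H1 is 1.71 Å, after the step 1.09 Å. Now watch the carbon that receives it and finally lets go of the metal. At the transition state Cu1-C5 is 2.09 Å; it is 2.18 Å before the step and 2.93 Å after the step. The alkene bond itself comes next. C4-C5 runs from 1.36 Å before the step to 1.42 Å in the transition state and to 1.53 Å after the step. Copper ends up on C4, and C5 has become a methyl group. After the step Cu1-C4 stands at 2.02 Å. The phosphine at P2 stays on copper throughout. At the saddle point Cu1-P2 is 2.29 Å, after the step 2.28 Å. And what do the energies say? Counting starts at the first minimum, in gas-phase electronic energy. The step costs a climb of 8.5 kcal/mol to the saddle point. The path started from one initial conformer. The second minimum sits 23.0 kcal/mol below the first. From there, the alkyl copper product faces a barrier that comes to 31.5 kcal/mol for the way back. Electronic energies hold no zero-point energy, while a hydrogen moves in this step. The other steps of the cycle were not calculated.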